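Question: for the cycloaddition `Cl/[CH:5]=[CH:3]\[CH:9]=[CH2:8].COC(=O)[C:2](Br)=[CH2:4]>>COC(=O)[C@:2]1(Br)[C@H:5](Cl)[CH:3]=[CH:9][CH2:8][CH2:4]1`, how high is the barrier, and how does the number differ among the levels of theory applied to the same geometries?

Answer. The bonds come before anything else. C8-C4 forms and C5-C2 forms; these are the two new single bonds of the product. Within the diene `Cl/[CH:5]=[CH:3]\[CH:9]=[CH2:8]`, C8-C9 drops to a single bond, C3-C5 drops to a single bond, and C9-C3 rises to a double bond. Within the alkene `COC(=O)[C:2](Br)=[CH2:4]`, C4-C2 drops to a single bond. No bond breaks outright. The chlorine stands on C5, while C2 carries both the bromine and the ester group, so the bond C5-C2 joins the two substituted carbons and C8-C4 joins the two methylene ends. The product `COC(=O)[C@:2]1(Br)[C@H:5](Cl)[CH:3]=[CH:9][CH2:8][CH2:4]1` is a cyclohexene with two neighbouring stereocentres, C2 and C5.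

At the saddle point the reacting atoms form a ring of six atoms, the diene is s-cis, and the approach is exo. The saddle point and the minima on both sides were optimised at B3LYP-D3(BJ)/def2-SVP in the gas phase; every other level named below is a single point on those structures.

What does the climb to this saddle point cost, and what does the ring closure give back? A convention is needed before any energy: what follows is electronic energy at B3LYP-D3(BJ)/def2-SVP in the gas phase wherever nothing else is named, with each barrier counted from the separated molecules. At the geometry's own level the calculation finds a barrier of 15.9 kcal/mol in electronic energy above the separated molecules at B3LYP-D3(BJ)/def2-SVP in the gas phase. For the step as a whole there is a reaction energy in electronic energy between the separate, relaxed molecules of the two sides at B3LYP-D3(BJ)/def2-SVP in the gas phase that comes to -49.6 kcal/mol.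

What do the other levels say of the same structures? Start with the level that shares part of its name with the geometry's own. It yields a barrier of 28.9 kcal/mol in electronic energy above the separated molecules at B3LYP/6-31G(d)//B3LYP-D3(BJ)/def2-SVP in the gas phase. As for the shift, going from B3LYP-D3(BJ)/def2-SVP to B3LYP/6-31G(d)//B3LYP-D3(BJ)/def2-SVP, in electronic energy in the gas phase, raises the barrier, counted from the separated molecules, by 13.0 kcal/mol. Its companion number is a reaction energy in electronic energy between the separate, relaxed molecules of the two sides at B3LYP/6-31G(d)//B3LYP-D3(BJ)/def2-SVP in the gas phase that comes to -37.7 kcal/mol.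

Staying with that basis set, the next level returns a barrier of 20.2 kcal/mol in electronic energy above the separated molecules at M06-2X/6-31G(d)//B3LYP-D3(BJ)/def2-SVP in the gas phase. Against the geometry's own level, going from B3LYP-D3(BJ)/def2-SVP to M06-2X/6-31G(d)//B3LYP-D3(BJ)/def2-SVP, in electronic energy in the gas phase, raises the barrier, counted from the separated molecules, by 4.3 kcal/mol. The step itself comes with a reaction energy in electronic energy between the separate, relaxed molecules of the two sides at M06-2X/6-31G(d)//B3LYP-D3(BJ)/def2-SVP in the gas phase that comes to -53.6 kcal/mol.

Two levels remain, both with the basis set of the geometry. One of them has a barrier of 14.2 kcal/mol in electronic energy above the separated molecules at PBE0-D3(BJ)/def2-SVP//B3LYP-D3(BJ)/def2-SVP in the gas phase. Here going from B3LYP-D3(BJ)/def2-SVP to PBE0-D3(BJ)/def2-SVP//B3LYP-D3(BJ)/def2-SVP, in electronic energy in the gas phase, lowers the barrier, counted from the separated molecules, by 1.7 kcal/mol. Beside it stands a reaction energy in electronic energy between the separate, relaxed molecules of the two sides at PBE0-D3(BJ)/def2-SVP//B3LYP-D3(BJ)/def2-SVP in the gas phase that comes to -58.3 kcal/mol.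

The remaining level assigns the step a barrier of 21.6 kcal/mol in electronic energy above the separated molecules at ωB97X-D/def2-SVP//B3LYP-D3(BJ)/def2-SVP in the gas phase. In this case going from B3LYP-D3(BJ)/def2-SVP to ωB97X-D/def2-SVP//B3LYP-D3(BJ)/def2-SVP, in electronic energy in the gas phase, raises the barrier, counted from the separated molecules, by 5.7 kcal/mol. The answer closes with a reaction energy in electronic energy between the separate, relaxed molecules of the two sides at ωB97X-D/def2-SVP//B3LYP-D3(BJ)/def2-SVP in the gas phase that comes to -54.3 kcal/mol.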